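In `CO/[CH:7]=[CH:9]/[CH:5]=[CH2:1].CC[C:4]#[C:8]C(C)=O>>CC[C:4]1=[C:8](C(C)=O)[CH2:1][CH:5]=[CH:9][C@H:7]1OC`, a methoxy group sits on C7, one end of the open four-carbon chain, and C1 at the other end carries only hydrogens. On the triple bond, an ethyl group sits on C4 and an acetyl group on C8. C9 and C5, the two inner carbons of the chain, bear no group of their own.

Which bonds must change? The drawing pairs the ends of the chain with the alkyne carbons: C1-C8 forms, and C7-C4 forms. Two new bonds therefore join the methylene end to the acetyl-bearing carbon and the methoxy-bearing carbon to the ethyl-bearing carbon. In the product, C5-C9 rises to a double bond, while C1-C5 drops to a single bond and C9-C7 drops to a single bond. The product is a ring of six carbons with one double bond between C4 and C8 and another between C5 and C9.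

The step drawn here, read from left to right, is a Diels-Alder reaction with an alkyne as the dienophile. Turning an acyl group about its bond to the alkyne carbon can give more than one saddle point, and only one of them is given here, so its barrier is not shown to be the lowest; in a check of twelve reactions of ester and ketone alkynes (b3lyp-d3bj with def2-svp, three starts each, one group turned) two or three were found, the next about as high as the lowest on ten.

Where does the saddle point come from? It was optimised at B3LYP-D3(BJ)/def2-SVP, as were the minima on both sides, and there the reacting atoms form a ring of six atoms. Each other level here is a single point on those geometries.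

How high is the barrier at each level? Unless something else is named, an energy here is an electronic energy at B3LYP-D3(BJ)/def2-SVP in the gas phase and a barrier is counted from the separated molecules. For this step the optimised saddle point lies at a 14.6 kcal/mol barrier at B3LYP-D3(BJ)/def2-SVP in the gas phase, in electronic energy, above the separated molecules. The first single point carries an 18.6 kcal/mol barrier at M06-2X/6-311+G(d,p)//B3LYP-D3(BJ)/def2-SVP in the gas phase, in electronic energy, above the separated molecules. The second single point carries a 20.8 kcal/mol barrier at ωB97X-D/6-311+G(d,p)//B3LYP-D3(BJ)/def2-SVP in the gas phase, in electronic energy, above the separated molecules.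

How much energy separates the two sides of the step? The optimised minima yield a reaction energy of -55.5 kcal/mol at B3LYP-D3(BJ)/def2-SVP in the gas phase, in electronic energy, between the separate, relaxed molecules of the two sides. Next comes a reaction energy of -52.9 kcal/mol at M06-2X/6-311+G(d,p)//B3LYP-D3(BJ)/def2-SVP in the gas phase, in electronic energy, between the separate, relaxed molecules of the two sides. The remaining single point gives a reaction energy of -54.4 kcal/mol at ωB97X-D/6-311+G(d,p)//B3LYP-D3(BJ)/def2-SVP in the gas phase, in electronic energy, between the separate, relaxed molecules of the two sides.

What separates each single-point barrier from the one at the geometry's own level? Going from B3LYP-D3(BJ)/def2-SVP to M06-2X/6-311+G(d,p)//B3LYP-D3(BJ)/def2-SVP, in electronic energy in the gas phase, raises the barrier, counted from the separated molecules, by 4.0 kcal/mol. In the same way, going from B3LYP-D3(BJ)/def2-SVP to ωB97X-D/6-311+G(d,p)//B3LYP-D3(BJ)/def2-SVP, in electronic energy in the gas phase, raises the barrier, counted from the separated molecules, by 6.2 kcal/mol.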